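The forecaster thought first of what two such small molecules should do to each other. The two molecules meet in this step: `[CH:6]#[N+:4][NH-:9].CCC(=O)/[CH:8]=[CH:2]/C>>CCC(=O)[C@@H:8]1[NH:9][N:4]=[CH:6][C@H:2]1C`. The step drawn here, read from left to right, is a 1,3-dipolar cycloaddition of a nitrile imine to an alkene. Partner A is `[CH:6]#[N+:4][NH-:9]`, which bears N4, C6 and N9, and partner B is `C/[CH:2]=[CH:8]/C(=O)CC`, which bears C2 and C8.

What can be read off the drawing? Partner A is a chain of three atoms, C6, N4 and N9, with a formal positive charge on N4 and a formal negative charge on N9. C6 is joined to N4 by a triple bond. Partner B has the double bond C2-C8, with a methyl group on C2 and a carbonyl group on C8. Two bonds form, C6-C2 and N9-C8, so C6, N4, N9, C8 and C2 close a five-membered ring. In the product, C6-N4 is drawn as a double bond and C2-C8 drops to a single bond.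

Which end should bond more readily? The forecaster judged the alkene of partner B electron-poor, with C2 as its electrophilic site. It reasoned that C6 should carry the largest nucleophilic character in the dipole. The forecaster concluded that C6-C2 should be the shorter forming bond at the transition state, while N9-C8 should be the longer one. The forecaster thought the dipole highly reactive, with small distortion penalties. It reasoned that pairing such a dipole with an activated alkene should ease the climb from the complex. The forecaster expected an early transition state with long forming bonds.

What does the path itself look like? Along the path the bonds change in one stage. The saddle point has a single imaginary frequency of 359i cm-1. C6-C2 makes up 79% of the stretching of the two forming bonds in the imaginary mode, and N9-C8 makes up 21% of the stretching of the two forming bonds in the imaginary mode.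

How long are the forming bonds at that point? The optimised structure has C6-C2 measuring 2.21 Å at the transition state. The forecast of 2.20 Å for C6-C2 turned out 0.01 Å too short, which counts as a hit. The nitrogen end shows N9-C8 measuring 2.57 Å. The forecast of 2.45 Å for N9-C8 turned out 0.12 Å too short, which counts as a hit. Where do the two bonds end up? The closed ring has C6-C2 measuring 1.52 Å at the product end of the path and N9-C8 measuring 1.46 Å.

How far have the bonds come at the saddle point? Charges are IAO charges and bond orders are Wiberg bond orders in the IAO basis, at B3LYP-D3(BJ)/def2-SVP. The two new bonds stand at C6-C2 with a bond order of 0.30 at the transition state and N9-C8 with a bond order of 0.16. In the same structure the bonds inherited from the partners carry C6-N4 with a bond order of 2.14, C2-C8 with a bond order of 1.57 and N4-N9 with a bond order of 1.50. C6-C2 has made 31% of its change in bond order, and N9-C8 has made 17% of its change in bond order. The two forming bonds have made 24% of their change in bond order on average. The blind forecast that the transition state would be early holds: this is an early transition state.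

What passes between the partners on the way up? Across the frontier orbitals, the gap from the HOMO of partner A to the LUMO of partner B at B3LYP-D3(BJ)/def2-SVP, 5.1 eV, is smaller than the gap from the HOMO of partner B to the LUMO of partner A at B3LYP-D3(BJ)/def2-SVP, 6.0 eV. On charge, partner A has given up 0.11 e of charge at the transition state, and partner B has taken up 0.11 e of charge at the transition state.

What does all this cost? The setting, unless another is named: electronic energy, ωB97M-V/def2-TZVP//B3LYP-D3(BJ)/def2-SVP, the gas phase, with a barrier measured from the complex of the two partners. Distortion comes first in the accounting. The electronic distortion energy of partner A at B3LYP-D3(BJ)/def2-SVP in the gas phase, 9.2 kcal/mol, is larger than that of partner B, 6.2 kcal/mol. Set against that stands an electronic interaction energy of -13.4 kcal/mol between the two distorted partners at the transition state at B3LYP-D3(BJ)/def2-SVP in the gas phase. Seen over the whole path, the step has a reaction energy of -59.0 kcal/mol in electronic energy between the minima at the two ends of the path at ωB97M-V/def2-TZVP//B3LYP-D3(BJ)/def2-SVP in the gas phase.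

How high is the climb from the complex, level by level? The barrier in electronic energy above the complex of the two partners in the gas phase, always with the saddle point and the minima on both sides as optimised at B3LYP-D3(BJ)/def2-SVP, comes to 9.7 kcal/mol at B3LYP-D3(BJ)/def2-SVP, 8.8 kcal/mol at B3LYP-D3(BJ)/6-31G(d), 10.1 kcal/mol at B3LYP-D3(BJ)/def2-TZVP, 8.8 kcal/mol at PBE0-D3(BJ)/def2-TZVP and 10.7 kcal/mol at ωB97M-V/def2-TZVP. The blind forecast of 9.0 kcal/mol for the barrier in electronic energy above the complex of the two partners at ωB97M-V/def2-TZVP//B3LYP-D3(BJ)/def2-SVP in the gas phase turned out 1.7 kcal/mol too low, which counts as a hit.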